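Student: What exactly is "the barrier" of this step, and how high is it?

Tutor: Let us begin with the drawing, `C1CC1[N+:1](=[CH2:9])[O-:3].COC(=O)C[C:7]#[C:4]C>>COC(=O)C[C:7]1=[C:4](C)[CH2:9][N:1](C2CC2)[O:3]1`. On the left partner, C9 is a methylene end joined by a double bond to N1, and N1 also carries O3 and a cyclopropyl group. On the right partner, C4 bears a methyl group. C7 bears a methylene that leads on to the ester group. Two bonds form, C9-C4 and O3-C7, and they close a five-membered ring.

The step drawn here, read from left to right, is a 1,3-dipolar cycloaddition of a nitrone to an alkyne.

Before any calculation, what might one say from these structures alone? The forecaster reasoned that the unsubstituted C9 would make the nitrone highly reactive. The forecaster judged the alkyne a poor partner because it saw neither substituent as conjugated with the triple bond. The forecaster argued that substituents at both ends of the triple bond would push the barrier up relative to a terminal alkyne. It expected these influences to balance out in the barrier. For the overall energy, the forecaster reasoned that the step would trade two pi bonds for two new single bonds. It expected a five-membered ring that would keep a carbon-carbon double bond, and it expected that trade to release a great deal of energy.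

Now we need a convention for the numbers. What follows is electronic energy at ωB97M-V/def2-TZVP on geometries from B3LYP-D3(BJ)/def2-SVP in the gas phase, with each barrier counted from the separated molecules, wherever nothing else is named. The calculation gives a barrier that comes to 13.9 kcal/mol in electronic energy above the separated molecules at ωB97M-V/def2-TZVP//B3LYP-D3(BJ)/def2-SVP in the gas phase. The blind forecast of 16.0 kcal/mol for the barrier in electronic energy above the separated molecules at ωB97M-V/def2-TZVP//B3LYP-D3(BJ)/def2-SVP in the gas phase turned out 2.1 kcal/mol too high.

You asked what the word means, so look at the zero. A second starting point is the complex that the two partners form at the reactant end of the path. From there, the same saddle point stands at a barrier that comes to 21.8 kcal/mol in electronic energy above the complex of the two partners at ωB97M-V/def2-TZVP//B3LYP-D3(BJ)/def2-SVP in the gas phase. Take the geometry's own level for a moment. Counted from the complex of the two partners the barrier in electronic energy at B3LYP-D3(BJ)/def2-SVP in the gas phase is 10.2 kcal/mol higher than counted from the separated molecules. The depth of the complex is no sharp number here: in a double-zeta basis close partners borrow each other's basis functions, and that lowers both the complex and the transition state by a few kcal/mol against the separated molecules.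

There is a second choice to look at, the method applied to those structures. Keep the geometries fixed and change only the method. On the geometries optimised at B3LYP-D3(BJ)/def2-SVP, the saddle point's and those of the minima on both sides, the barrier in electronic energy above the separated molecules in the gas phase comes to 8.0 kcal/mol at B3LYP-D3(BJ)/def2-SVP, 16.1 kcal/mol at M06-2X/def2-TZVP, 12.0 kcal/mol at PBE0-D3(BJ)/def2-TZVP, 14.2 kcal/mol at ωB97X-D/6-311+G(d,p) and 13.9 kcal/mol at ωB97M-V/def2-TZVP. Each of the other methods can then be set beside the first value of that list. Set against B3LYP-D3(BJ)/def2-SVP, M06-2X/def2-TZVP//B3LYP-D3(BJ)/def2-SVP raises the barrier, counted from the separated molecules, by 8.1 kcal/mol; both barriers are in electronic energy in the gas phase. In the same way, set against B3LYP-D3(BJ)/def2-SVP, PBE0-D3(BJ)/def2-TZVP//B3LYP-D3(BJ)/def2-SVP raises the barrier, counted from the separated molecules, by 4.0 kcal/mol; both barriers are in electronic energy in the gas phase. Likewise, set against B3LYP-D3(BJ)/def2-SVP, ωB97X-D/6-311+G(d,p)//B3LYP-D3(BJ)/def2-SVP raises the barrier, counted from the separated molecules, by 6.2 kcal/mol; both barriers are in electronic energy in the gas phase.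

So one saddle point carries all of these numbers, and each comes with its own zero and method. Last comes the place where the step leads, the ring on the right of the drawing. The step has a reaction energy of -52.1 kcal/mol in electronic energy between the separate, relaxed molecules of the two sides at ωB97M-V/def2-TZVP//B3LYP-D3(BJ)/def2-SVP in the gas phase. The blind forecast of -50.0 kcal/mol for the reaction energy in electronic energy between the separate, relaxed molecules of the two sides at ωB97M-V/def2-TZVP//B3LYP-D3(BJ)/def2-SVP in the gas phase turned out 2.1 kcal/mol too high. The path shows a reaction energy of -41.1 kcal/mol in electronic energy between the minima at the two ends of the path at ωB97M-V/def2-TZVP//B3LYP-D3(BJ)/def2-SVP in the gas phase. The geometry's own method gives a reaction energy of -38.3 kcal/mol in electronic energy between the minima at the two ends of the path at B3LYP-D3(BJ)/def2-SVP in the gas phase.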